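`COC(=O)[C:7](C#N)=[N+:2]=[N-:4].CO[C:1]#[CH:5]`

Student: If a paper quotes a barrier for this cycloaddition, how does that number depend on the level named beside it?

Tutor: Look at the atoms that take part. At the saddle point the reacting atoms form a ring of five: C7, N2 and N4 from the diazo compound `COC(=O)[C:7](C#N)=[N+:2]=[N-:4]`, and C1 and C5 from the alkyne `CO[C:1]#[CH:5]`. C7 carries the ester group and the cyano group. C1 carries the methoxy group, and C5 carries only a hydrogen. The whole step is `COC(=O)[C:7](C#N)=[N+:2]=[N-:4].CO[C:1]#[CH:5]>>COC(=O)[C@@:7]1(C#N)[N:2]=[N:4][C:1](OC)=[CH:5]1`.

Read the bonds off the drawings. C7-C5 forms and N4-C1 forms, so the carbon end of the diazo unit meets the unsubstituted alkyne carbon, and the terminal nitrogen meets the methoxy-bearing one. C7-N2 drops to a single bond. C5-C1, a triple bond in the alkyne, is a double bond in the product `COC(=O)[C@]1(C#N)C=C(OC)N=N1`. In the transition state the ester carbonyl group is s-trans to the reacting C7-N2 double bond.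

Now to your question. The saddle point and the minima on both sides were optimised at B3LYP-D3(BJ)/def2-SVP. All other levels are single points on those same structures. What does each level make of the climb, and what of the energy released?

One convention before any number: barriers are counted from the separated molecules; unless something else is named they are given in electronic energy, in the gas phase, at B3LYP-D3(BJ)/def2-SVP.

With the geometry's own level the calculation finds a barrier of 16.1 kcal/mol in electronic energy above the separated molecules at B3LYP-D3(BJ)/def2-SVP in the gas phase. The matching value across the step is a reaction energy of -49.4 kcal/mol in electronic energy between the separate, relaxed molecules of the two sides at B3LYP-D3(BJ)/def2-SVP in the gas phase.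

Keep the name of the method and exchange only the basis set. That single point yields a barrier of 14.3 kcal/mol in electronic energy above the separated molecules at B3LYP-D3(BJ)/6-31G(d)//B3LYP-D3(BJ)/def2-SVP in the gas phase. Set against the starting value, in electronic energy in the gas phase, the change from B3LYP-D3(BJ)/def2-SVP to B3LYP-D3(BJ)/6-31G(d)//B3LYP-D3(BJ)/def2-SVP lowers the barrier, counted from the separated molecules, by 1.9 kcal/mol. For the two sides of the step it returns a reaction energy of -53.8 kcal/mol in electronic energy between the separate, relaxed molecules of the two sides at B3LYP-D3(BJ)/6-31G(d)//B3LYP-D3(BJ)/def2-SVP in the gas phase.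

Next comes the level that shares this second basis set. Here the computed result is a barrier of 19.1 kcal/mol in electronic energy above the separated molecules at M06-2X/6-31G(d)//B3LYP-D3(BJ)/def2-SVP in the gas phase. Against the geometry's own level, in electronic energy in the gas phase, the change from B3LYP-D3(BJ)/def2-SVP to M06-2X/6-31G(d)//B3LYP-D3(BJ)/def2-SVP raises the barrier, counted from the separated molecules, by 3.0 kcal/mol. Its value across the step is a reaction energy of -55.1 kcal/mol in electronic energy between the separate, relaxed molecules of the two sides at M06-2X/6-31G(d)//B3LYP-D3(BJ)/def2-SVP in the gas phase.

The remaining level returns to the basis set of the optimisation. On the same structures we obtain a barrier of 20.5 kcal/mol in electronic energy above the separated molecules at ωB97X-D/def2-SVP//B3LYP-D3(BJ)/def2-SVP in the gas phase. Between reactants and product this single point has a reaction energy of -54.9 kcal/mol in electronic energy between the separate, relaxed molecules of the two sides at ωB97X-D/def2-SVP//B3LYP-D3(BJ)/def2-SVP in the gas phase. As for the difference you asked about, in electronic energy in the gas phase, the change from B3LYP-D3(BJ)/def2-SVP to ωB97X-D/def2-SVP//B3LYP-D3(BJ)/def2-SVP raises the barrier, counted from the separated molecules, by 4.4 kcal/mol.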